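Student: For the step `FC(F)[C:3]#[N+:8][S-:9].CC(=O)O[CH:7]=[C:5](C)C>>CC(=O)O[C@@H:7]1[S:9][N:8]=[C:3](C(F)F)[C:5]1(C)C`, how high is the barrier, and what does the transition state look like?

Tutor: The forecaster thought that both new bonds would form in a single transition state, and it reasoned that the polarized molecules would keep them from forming in step. Before we follow that thought any further, let us name what is on the page. The step drawn here, read from left to right, is a 1,3-dipolar cycloaddition of a nitrile sulfide to an alkene. Partner A is `FC(F)[C:3]#[N+:8][S-:9]`, which bears C3, N8 and S9, and partner B is `CC(=O)O[CH:7]=[C:5](C)C`, which bears C5 and C7.

Now read the drawing slowly. In partner A, C3 carries the difluoromethyl group, and S9 sits at the other end of the chain, beyond N8. In partner B, C7 carries the ester oxygen, and C5 carries two methyl groups. C3-C5 and S9-C7 are the bonds that form. The product holds a five-membered ring.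

From here the forecaster went atom by atom. The forecaster reasoned that the ester oxygen would push density toward C5. It reasoned that the difluoromethyl group would drain density from the dipole and make C3 its electrophilic end. The first contact should therefore run between C5 and C3, with the larger sulfur closing on C7 later. The two methyl groups on C5 should temper how far C3-C5 could advance, but the forecaster judged that the electronic bias would still dominate. The forecaster expected a fairly short C3-C5 distance at the transition state. The large radius of sulfur should keep S9-C7 long at that point. The forecaster concluded that one bond well advanced and the other far from formed would put the transition state at a central position.

For the height of the barrier, the forecaster reasoned that a reactive dipole meeting a well-matched alkene should keep the intrinsic barrier down. It expected the cyclic arrangement of the two molecules to add some cost, and it expected the methyl groups on C5 to add some more. The forecaster inferred its barrier from those items.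

With that in hand, we can turn to the calculation, and one convention comes first: energies are given in free energy (harmonic, 1 M) at ωB97M-V/def2-TZVP//B3LYP-D3(BJ)/def2-SVP in the gas phase, unless something else is named, and a barrier is counted from the complex of the two partners. The path runs in one stage, through a transition state with a single imaginary frequency of 328i cm-1. The climb to it is a barrier in free energy (harmonic, 1 M) above the complex of the two partners at ωB97M-V/def2-TZVP//B3LYP-D3(BJ)/def2-SVP in the gas phase that comes to 17.2 kcal/mol. The blind forecast of 18.0 kcal/mol for the barrier in free energy (harmonic, 1 M) above the complex of the two partners at ωB97M-V/def2-TZVP//B3LYP-D3(BJ)/def2-SVP in the gas phase was 0.8 kcal/mol too high, which counts as a hit. The step as a whole carries a -47.5 kcal/mol reaction energy in free energy (harmonic, 1 M) between the minima at the two ends of the path at ωB97M-V/def2-TZVP//B3LYP-D3(BJ)/def2-SVP in the gas phase.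

You may ask what the molecules pay to reach that geometry. The answer for the first of them is 13.9 kcal/mol of electronic energy to distort partner A into its transition-state shape at B3LYP-D3(BJ)/def2-SVP in the gas phase. The second needs 7.4 kcal/mol of electronic energy to distort partner B into its transition-state shape at B3LYP-D3(BJ)/def2-SVP in the gas phase. The two then meet with an electronic interaction energy of -20.0 kcal/mol between the two distorted partners at the transition state at B3LYP-D3(BJ)/def2-SVP in the gas phase.

Next come the two forming bonds, one at a time. At the carbon end, the calculation shows a C3-C5 distance of 2.26 Å at the transition state, against a C3-C5 distance of 1.53 Å at the product end of the path. The blind forecast of 2.15 Å for C3-C5 at the transition state was 0.11 Å too short, which counts as a hit. On the sulfur side, the optimised structure has an S9-C7 distance of 2.89 Å, against an S9-C7 distance of 1.85 Å at the product end of the path. The blind forecast of 2.70 Å for S9-C7 at the transition state was 0.19 Å too short. The motion across the saddle point gives its own account of these two bonds: of the stretching of the two forming bonds in the imaginary mode, C3-C5 makes up 84%.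

That leaves your second question, the look of the transition state, and for it we need one more convention: the charges are IAO charges and the bond orders are of Wiberg's kind, in the IAO basis, at B3LYP-D3(BJ)/def2-SVP. The structure has C3-C5 with a bond order of 0.27 at the transition state and S9-C7 with a bond order of 0.21. Beside them sit C3-N8 with a bond order of 2.14 and C5-C7 with a bond order of 1.54, the multiple bonds of the reactants. As for progress, C3-C5 stands at 28% of its change in bond order at the transition state, and S9-C7 stands at 21% of its change in bond order. The two forming bonds have made 25% of their change in bond order on average, with a synchronicity of 0.86 at the transition state. The blind forecast that the transition state would be central does not hold: the transition state is early.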